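The forecaster had before it the two drawn structures, `C/[C:5](N)=[N:9]\[CH2:3]O` and `C[C:5](=[NH2+])[NH:9][CH-:3]O`, the list of bonds that change, and the method to be used. It had no geometry, no energy and no population analysis. The drawings themselves say this much: H3 sits on C3 in the reactant, and C3 is directly attached to N9. In the product the former H3 sits on N9. C3 then carries a formal negative charge and keeps its hydroxyl group, and the terminal nitrogen on C5 carries a formal positive charge. The bond C3-H3 breaks and the bond N9-H3 forms in the same step, so the hydrogen moves between two neighbouring atoms.

From this the forecaster reasoned that the migrating hydrogen would have to pass through a tight three-centre arrangement. It argued that the orbital at the carbon and the lone pair at the nitrogen would be poorly aligned there, so that a shift of this kind should be costly in itself. The forecaster thought that the cost of separating charge inside a neutral molecule, with the negative end on carbon, would come on top of that intrinsic cost. The basicity of the nitrogen and the neighbouring hydroxyl group were expected to help somewhat, but the forecaster judged that neither would make the migration cheap. The guessed barrier was built from these two contributions.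

On the geometry, the forecaster reasoned that so unfavourable a step should have a saddle point looking like the charge-separated product. The hydrogen was expected to have travelled the greater part of its way to the nitrogen. Both partial bonds were expected to be stretched relative to ordinary bonds, with the bond to carbon the more stretched of the two.

The computed geometry can be taken one bond at a time. The bond to be made ends as N9-H3 measuring 1.02 Å at the product end of the path, and the optimised saddle point has N9-H3 measuring 1.14 Å at the transition state. For this distance, the forecast of 1.25 Å for N9-H3 came out 0.11 Å too long, which counts as a hit. The bond to be given up starts as C3-H3 measuring 1.11 Å at the reactant end of the path, and the saddle point shows C3-H3 measuring 1.48 Å at the transition state. The forecast of 1.40 Å for C3-H3 came out 0.08 Å too short, which counts as a hit.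

Distances alone leave open how much bonding has been transferred, and a population analysis addresses that; bond orders are Wiberg bond orders in the IAO basis and charges are IAO charges, at B3LYP-D3(BJ)/def2-SVP. By this analysis the saddle point has N9-H3 with a bond order of 0.58 at the transition state and C3-H3 with a bond order of 0.30. Expressed as progress, N9-H3 has made 66% of its change in bond order, and C3-H3 has made 68% of its change in bond order. The neighbouring bond of the amidine unit appears as C5-N9 with a bond order of 1.47. The analysis also yields a synchronicity of 0.98 at the transition state, and along the path the bonds change in one stage. The charges describe the hydrogen in flight: the calculation assigns H3 with a charge of 0.10 e at the reactant end of the path and H3 with a charge of 0.30 e at the transition state. The carbon it leaves goes from C3 with a charge of 0.08 e at the reactant end of the path to C3 with a charge of -0.10 e at the transition state. Regarding the position of the saddle point along the path, the blind forecast that the transition state would be late holds: the saddle point is late.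

The energies remain, and their convention must be fixed: what follows is electronic energy at ωB97M-V/def2-TZVP on geometries from B3LYP-D3(BJ)/def2-SVP in the gas phase wherever nothing else is named, with each barrier counted from the minimum at the reactant end of the path. The two minima are separated by a reaction energy in electronic energy between the minima at the two ends of the path at ωB97M-V/def2-TZVP//B3LYP-D3(BJ)/def2-SVP in the gas phase that comes to 54.4 kcal/mol. For the climb to the saddle point the calculation returns a barrier in electronic energy above the minimum at the reactant end of the path at ωB97M-V/def2-TZVP//B3LYP-D3(BJ)/def2-SVP in the gas phase that comes to 86.0 kcal/mol. Against that figure, the blind forecast of 66.0 kcal/mol for the barrier in electronic energy above the minimum at the reactant end of the path at ωB97M-V/def2-TZVP//B3LYP-D3(BJ)/def2-SVP in the gas phase came out 20.0 kcal/mol too low.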